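Which bonds have to be made here, and which only have to change? Look at the reaction with its labelled atoms: `FC(F)[C:7]#[N+:4][S-:8].CN(C)[C:5]#[N:6]>>CN(C)[c:5]1[s:8][n:4][c:7](C(F)F)[n:6]1`. Two bonds form, C7-N6 and S8-C5. No bond breaks outright. C7-N4 and N6-C5 stay in place, and each goes from a triple bond in the drawn reactants to a bond of the ring in the drawn product. The step drawn here, read from left to right, is a 1,3-dipolar cycloaddition of a nitrile sulfide to a nitrile.

Now take the partners one at a time. The nitrile sulfide is `FC(F)[C:7]#[N+:4][S-:8]`. What sits on C7? A difluoromethyl group: one carbon bearing two fluorines and one hydrogen. Besides that group, C7 has only its triple bond to N4. N4 carries a formal positive charge and is joined to S8, which carries a formal negative charge. S8 stands at the end of the chain of C7, N4 and S8, and it bears no other group.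

The nitrile is `CN(C)[C:5]#[N:6]`. Its carbon, C5, bears a dimethylamino group, which is a nitrogen with two methyl groups on it. Its nitrogen, N6, stands at the end of the molecule and bears no group at all.

Where do the two new bonds land? C7-N6 joins the carbon bearing the difluoromethyl group to the bare nitrile nitrogen. S8-C5 joins the sulfur to the carbon bearing the dimethylamino group. Each end of the chain of the nitrile sulfide thus finds one atom of the nitrile.

And what comes out? The product is `CN(C)[c:5]1[n:6][c:7](C(F)F)[n:4][s:8]1`. It is a five-membered ring of two carbons, two nitrogens and one sulfur, and it carries no formal charge. Walk round the ring from C5: then come S8, N4, C7 and N6, and you are back at C5. The link between N4 and S8, present in the nitrile sulfide, stays in the ring. Both groups stay where they were, the dimethylamino group on C5 and the difluoromethyl group on C7. N6 now stands between these two substituted carbons, N4 stands next to C7, and S8 stands next to C5.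

Counted from the complex of the two partners, the energies are electronic, at B3LYP-D3(BJ)/def2-SVP in the gas phase; how far a bond has come is measured by the share made of its change in Wiberg bond order from end to end of the path. This step's barrier is 12.0 kcal/mol and its reaction energy -53.4 kcal/mol. The saddle point has C7-N6 at 1.90 Å (bond order 0.39) and S8-C5 at 3.04 Å (bond order 0.13). 22%: so far, on the mean, the two forming bonds have come at the saddle point; over 55 steps of the class, computed alike, the median is 20%, and the middle eight tenths run from 17% to 22%: this step lies at the upper edge of that span, within a point of its end. Of these steps the half with a reaction energy of -51.7 kcal/mol or under has its saddle points at a median of 18%, the other half at 21%: in this class the bonds have come less far at the saddle points of the more downhill steps; this step is of the more downhill half. Three classes computed alike, in the order of their median reaction energies, each with that median and with the median of how far the bonds have come at its saddle points: this step's own class, 55 steps: -51.7 kcal/mol, 20%; 376 steps of the kind a [2+2] cycloaddition of a ketene with a carbonyl compound to a beta-lactone: -30.4 kcal/mol, 34%; 256 steps of the kind a loss of dinitrogen from a 2,5-disubstituted tetrazole to a nitrile imine: +19.1 kcal/mol, 68%. In this step's class the bonds have come within 3 points of the class's median in eight of ten or more of the steps: so much to allow for on a next step of the class; less far the more downhill that next step is.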